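How far have the bonds come at the saddle point of this azide shift, and where does that place the step among others of its class?

The structures as drawn, `c1coc(/[CH:9]=[CH:4]/[CH2:3][N:6]=[N+:1]=[N-:7])c1>>c1coc([C@@H:9]([N:7]=[N+:1]=[N-:6])[CH:4]=[CH2:3])c1`, show which groups sit on and next to the reacting atoms. In the reactant `[N-:7]=[N+:1]=[N:6][CH2:3]/[CH:4]=[CH:9]/c1ccco1`, C9 bears one hydrogen and a furyl group, joined to C9 through the ring carbon next to the ring oxygen. C4 bears one hydrogen, and C3 is a methylene carbon with two hydrogens. The double bond between C9 and C4 is drawn trans. N6 is the azide nitrogen on C3, N1 is the central nitrogen with the formal positive charge, and N7 is the terminal nitrogen with the formal negative charge. The furan ring is five-membered, with one oxygen. No bond of that ring changes in this step.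

As drawn, from left to right, this step is a [3,3]-sigmatropic shift of an allylic azide (Winstein rearrangement).

The atoms whose bonds change make up one chain: N7, N1, N6, C3, C4, C9, with N7 at one end and C9 at the other. The new carbon-nitrogen bond joins the two ends of this chain: N7-C9 forms. At the same time as drawn in this one step, N6-C3 breaks. C3-C4 rises to a double bond, and C4-C9 drops to a single bond. The three nitrogens are drawn with two double bonds on both sides of the arrow, and N1 remains the central atom with the positive charge. The two outer nitrogens change places: N7 carries carbon in the product, and N6 is the terminal nitrogen with the formal negative charge.

In the product `[CH2:3]=[CH:4][C@H:9]([N:7]=[N+:1]=[N-:6])c1ccco1`, C9 is a saturated carbon that bears the furyl group, one hydrogen and the azide through N7. It is a stereocentre, drawn with one configuration. C4 and C3 make up a vinyl group on C9, with C3 as its methylene end. The furyl group stands on a double bond in the reactant and on a saturated carbon in the product. Reactant and product are isomers.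

At B3LYP-D3(BJ)/def2-SVP in the gas phase: electronic energies, counted from the minimum at the reactant end of the path; a bond's progress is the share made of its change in Wiberg bond order between the path's two ends. The step has a barrier of 25.2 kcal/mol and a reaction energy of +8.6 kcal/mol. The saddle point has N7-C9 at 2.17 Å (bond order 0.32) and N6-C3 at 2.32 Å (bond order 0.24). At the saddle point the two forming and breaking bonds have come 55% of their way on the mean; its class, 47 steps computed alike, has a median of 53%, with eight of ten from 50% to 54%: this step lies at the upper edge of that span, within a point of its end. Of these steps the half with a reaction energy of +3.7 kcal/mol or under has its saddle points at a median of 50%, the other half at 54%: in this class the bonds have come less far at the saddle points of the less uphill steps; this step is of the more uphill half. Beside two other classes computed alike, from the most downhill on, each with its median reaction energy and the median of how far the bonds have come at its saddle points: 31 steps of the kind a 1,3-dipolar cycloaddition of a nitrile ylide to an imine: -57.1 kcal/mol, 26%; 701 steps of the kind a 1,3-dipolar cycloaddition of a nitrile sulfide to an alkene: -34.9 kcal/mol, 27%; this step's own class, 47 steps: +3.7 kcal/mol, 53%. Of every 100 steps of this step's class 0 have the bond in N7-C9's place further along at the saddle point, 94 the one in N6-C3's place, and in 6 the two are level or no call can be made; in this step N6-C3 is the further along. On a next step of this step's class allow for 3 points to either side of the class's median: eight of ten or more of its steps lie within that; less far the less uphill that next step is. At the more reliable ωB97M-V/def2-TZVP the median reaction energy for the 1,3-dipolar cycloaddition of a nitrile sulfide to an alkene would be about -45 kcal/mol in place of -34.9 kcal/mol.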